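The reactant `O=[C:5]1[CH:3]=[CH:9][C@@:2]1(F)c1ccco1` is a ketone with a four-membered ring. Its carbonyl carbon C5 is bonded to C3 and to C2, C3 and C9 share the ring double bond, and C9 links back to C2. C3 and C9 each carry one hydrogen, while C2 carries a fluorine atom and a furyl ring. Those two groups on C2 are what the fork is about. Opening the ring means that C5-C2 breaks. C5-C3 rises to a double bond, C9-C2 rises to a double bond, and C3-C9 drops to a single bond. The product is a ketene at C5 joined through C3-C9 to an alkene at C9-C2. Both paths start from the same structure and change the same bonds. They differ in the geometry of that alkene. In the E-alkene product `O=[C:5]=[CH:3]/[CH:9]=[C:2](/F)c1ccco1` the fluorine atom stands trans to C3 across C9-C2, and in the Z-alkene product `O=[C:5]=[CH:3]/[CH:9]=[C:2](\F)c1ccco1` it stands cis to C3.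

The forecaster reasoned that the E-alkene path would turn fluorine outward and the furyl ring inward. It reasoned that the Z-alkene path would reverse these roles. A fluorine atom turned inward should push its filled lone pairs into the region of the breaking C5-C2 bond, and that should be strongly destabilising. Turned outward, those lone pairs should mix with the emptying orbital at the far end of the forming chain and should lower the barrier. The furyl ring was expected to have a weak preference of its own, being mildly donating through its oxygen and also able to accept into its pi-star orbitals. The forecaster thought that the ring would tolerate the inward position far better than fluorine, at the price of some lost conjugation with the developing diene. The forecaster expected that the E-alkene path would have the lower barrier. The forecaster reasoned that the cost of the furyl ring turning inward would offset the fluorine effect in part and would leave a clear gap between the two barriers.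

Energies are given in electronic energy at ωB97M-V/def2-TZVP//B3LYP-D3(BJ)/def2-SVP in the gas phase, unless something else is named, and a barrier is counted from the minimum at the reactant end of the path. The blind forecast that the E-alkene path would have the lower barrier holds: the barrier in electronic energy above the minimum at the reactant end of the path at ωB97M-V/def2-TZVP//B3LYP-D3(BJ)/def2-SVP in the gas phase on the E-alkene path, 26.1 kcal/mol, is lower than that on the Z-alkene path, 32.5 kcal/mol. On the separation between the two paths, the blind forecast of 5.0 kcal/mol for the gap by which the E-alkene path would lie below the other, both barriers taken in electronic energy above the minimum at the reactant end of the path at ωB97M-V/def2-TZVP//B3LYP-D3(BJ)/def2-SVP in the gas phase, came out 1.4 kcal/mol too small, which counts as a hit.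

The E-alkene path is favoured over the Z-alkene path, of the paths computed, and the barrier in electronic energy above the minimum at the reactant end of the path at ωB97M-V/def2-TZVP//B3LYP-D3(BJ)/def2-SVP in the gas phase of the E-alkene path lies 6.4 kcal/mol below that of the Z-alkene path.

How far has the ring opening come at each saddle point? By bond order is meant the Wiberg bond order in the IAO basis, at B3LYP-D3(BJ)/def2-SVP. The share of its change in bond order that C5-C2 has made at the Z-alkene transition state, 61%, and that at the E-alkene transition state, 60%, are about the same. Placed along the reaction coordinate, the transition state is late in both paths.

At the product end of the two paths, the reaction energy in electronic energy between the minima at the two ends of the path at ωB97M-V/def2-TZVP//B3LYP-D3(BJ)/def2-SVP in the gas phase on the Z-alkene path, -8.6 kcal/mol, is lower than that on the E-alkene path, -5.6 kcal/mol. The geometry optimisation supplies a second pair of barriers: the E-alkene path has a 21.3 kcal/mol barrier in electronic energy above the minimum at the reactant end of the path at B3LYP-D3(BJ)/def2-SVP in the gas phase on the E-alkene path, and the Z-alkene path has a 26.5 kcal/mol barrier in electronic energy above the minimum at the reactant end of the path at B3LYP-D3(BJ)/def2-SVP in the gas phase on the Z-alkene path.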